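`C#[C:1][CH:9](C)[C:4](N)=[O:6]`

Read as drawn, the reactant is a primary amide in which one carbon, C9, stands next to the amide carbon C4 and bears a hydrogen, a methyl group and an ethynyl group attached through C1: `C#[C:1][CH:9](C)[C:4](N)=[O:6]>>C#[C:1][O:6]/[C:4](N)=[CH:9]\C`. The steps of one class all share one pattern of changing bonds between the same elements; in this step a carbon-oxygen bond forms, a carbon-carbon bond breaks, a carbon-carbon single bond becomes a double bond and a carbon-oxygen double bond becomes a single bond; the members are steps that start from one molecule, taken from two public data sets and computed anew. For the class it counts which bonds change and which of them share an atom, nothing else in the molecule; no member has more than 10 non-hydrogen atoms. C4 carries the amino group and a double bond to the oxygen O6. C1 is the inner carbon of the alkyne, triply bonded to a terminal carbon with one hydrogen. The four reacting atoms lie in an open chain, with C1 bonded to C9, C9 to C4 and C4 to O6, and C1 and O6 are the two ends of that chain. The step joins these ends: at the saddle point the reacting atoms form a ring of four atoms. The new bond C1-O6 forms and C9-C1 breaks. In the product the ethynyl group stands on O6 in place of C9. C9-C4 rises to a double bond and C4-O6 drops to a single bond. C4 now bears the amino group, O6 and C9, and C9 now bears a hydrogen, the methyl group and C4. The two barriers are taken from the minimum at the reactant end of the path; one level serves throughout, B3LYP-D3(BJ)/def2-SVP, for geometries and harmonic frequencies too; free energies are for an ideal gas at 1 atm, 298.15 K; in this class one molecule passes through the saddle point. To the electronic barrier are added the changes in zero-point energy and thermal enthalpy and the entropy term, which is minus the temperature times the change in entropy. For this step the calculation gives 91.1 kcal/mol in electronic energy and 90.1 kcal/mol in free energy: its correction is -1.0 kcal/mol. -1.8 kcal/mol is the median correction over 244 of the class's steps, and -3.2 kcal/mol to -0.4 kcal/mol holds four in five of them; the step told here lies inside that range. With only the electronic barrier of a further step in hand: take off 1.8 kcal/mol, keep 1.4 kcal/mol as margin; at least four of five counted steps lay inside. Here: 89.3 kcal/mol with the median correction, 90.1 kcal/mol by the calculation: 0.8 kcal/mol apart, inside the margin.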